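Start with what the drawings show. The first partner is `C[O:8]/[C:4](C)=[N:7]\[H]`. Its carbon C4 carries a methyl group and a methoxy group, the latter attached through O8, and C4 is double-bonded to N7, whose only other substituent is H7. The second partner is `C[N:5]=[O:2]`, a nitroso group on a methyl group, with N5 double-bonded to O2. The products are `C[C:4]#[N:7]` and `C[N:5]([OH:2])[O:8]C`. To get there, N5-O8 forms and O2-H7 forms, while H7-N7 breaks and O8-C4 breaks. The drawings also show N5-O2 going to a single bond and C4-N7 going to a triple bond. The reacting atoms close a ring of six atoms at the transition state.

What would one expect from the structures alone? The forecaster reasoned that the lone pair on the nitroso oxygen and the polarity of the bond from N7 to its hydrogen should let the hydrogen start to move readily. It thought that the attack of O8 on N5 would be the harder part, since the methoxy oxygen should be a poor nucleophile while still tied to C4. The forecaster pictured the hydrogen shift making the nitroso fragment a stronger electrophile, so that the heavy atoms would reorganise afterwards. The forecaster concluded that H7-N7 would change before N5-O8, and that the path would run in two stages through a single transition state. The transition state was expected to be central, with the hydrogen largely across and the heavy-atom bonds only partly changed. For the barrier the forecaster argued that giving up a carbon-oxygen bond for a weak nitrogen-oxygen bond should be costly, with the nitrile expected to repay only part of it.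

Now walk along the computed path. Two conventions are needed: barriers are counted from the complex of the two partners; unless something else is named they are given in electronic energy, in the gas phase, at B3LYP-D3(BJ)/def2-SVP; and the bond orders are of Wiberg's kind, in the IAO basis.

On the way up, look at the methoxy oxygen between C4 and N5, and at where H7 stands between N7 and O2: at 25% of the stretch of the path in which the bonds change the electronic energy at B3LYP-D3(BJ)/def2-SVP in the gas phase is 33.0 kcal/mol above the complex of the two partners, with N5-O8 at 2.12 Å (bond order 0.17), O2-H7 at 1.61 Å (0.11), H7-N7 at 1.03 Å (0.77), O8-C4 at 1.72 Å (0.67).

Where is the top? The transition state lies at 41% of the stretch of the path in which the bonds change. The climb to it comes out as a barrier in electronic energy above the complex of the two partners at B3LYP-D3(BJ)/def2-SVP in the gas phase that comes to 46.9 kcal/mol. A single-point energy on the same geometry yields a barrier in electronic energy above the complex of the two partners at ωB97M-V/def2-TZVP//B3LYP-D3(BJ)/def2-SVP in the gas phase that comes to 54.8 kcal/mol. On the height, the blind forecast of 32.0 kcal/mol for the barrier in electronic energy above the complex of the two partners at B3LYP-D3(BJ)/def2-SVP in the gas phase lies 14.9 kcal/mol under the calculated value. As for the place of the top, the blind forecast that the transition state would be central holds: judged by how far the bond changes have come, the transition state is central.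

Past the top, the same four bonds are worth a second look, this time on the product side: at 75% of the stretch of the path in which the bonds change the electronic energy at B3LYP-D3(BJ)/def2-SVP in the gas phase is 22.0 kcal/mol above the complex of the two partners, with N5-O8 at 1.56 Å (bond order 0.84), O2-H7 at 0.99 Å (0.74), H7-N7 at 1.71 Å (0.12), O8-C4 at 2.50 Å (0.03).

How do the two bonds to the hydrogen behave relative to each other? In the calculation, along the path H7-N7 and O2-H7 change together. Next comes the hydrogen against the new nitrogen-oxygen bond. The blind forecast that H7-N7 would change before N5-O8 along the path stays open: the calculation does not settle it. That leaves the overall shape of the path: the forecast that the path would run in two stages does not hold: the path runs in one stage.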